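Read the step as drawn, `c12[C@]3([OH:4])[C@H](c2cccc1)c1c2cc(ccc2[nH]c1CC3)O.n1(C)cc[n+:8](c1)[C:7](C)=O.C(=O)(C)[O-:2]>>c1cc2c(cc1)[C@@]1([C@H]2c2c3cc(O)ccc3[nH]c2CC1)[O:4][C:7](C)=O.O=C(C)[OH:2].n1(c[n:8]cc1)C`, and name the bonds: O4-C7 forms, H4-O2 forms, C7-N8 breaks, O4-H4 breaks. What happens here is an acyl transfer from an acyl imidazolium ion to an alcohol, with a carboxylate taking the proton.

What sits on these atoms? C7 is the carbonyl carbon of the acetyl group, and it bears a methyl group and a double bond to oxygen. N8 is the nitrogen with the drawn positive charge, in a five-membered ring. O2 is an oxygen of the acetate, drawn with the negative charge. O4 is a hydroxyl oxygen with H4 on it. And the carbon that bears O4? It has no hydrogen of its own: it is bonded to a methylene carbon, a benzene ring carbon and a ring carbon with one hydrogen. The substrate also carries a second hydroxyl group on a benzene ring and a ring nitrogen bearing a hydrogen, and the product has both unchanged.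

So what is open? At the saddle point, how close has O4 come to C7, and how much of C7-N8 is left? Where does H4 stand between O4 and O2? Which bond has changed more at each of these atoms?

As you read on, the bond orders are of Wiberg's kind, computed with GFN2-xTB.

Take C7. Around it you find O4-C7 at 1.97 Å in the transition state and C7-N8 measuring 1.52 Å at the saddle. Compare C7-N8 measuring 1.46 Å at the reactant end of the path and O4-C7 measuring 1.36 Å at the product end. And the bond orders around C7? The computation yields a bond order of 0.32 for O4-C7 at the transition state and a bond order of 0.82 for C7-N8.

Now H4, between its two oxygens. For H4 you read O4-H4 measuring 1.36 Å in the transition structure and H4-O2 measuring 1.10 Å at the saddle point. Compare O4-H4 measuring 0.99 Å at the reactant end and H4-O2 measuring 0.98 Å at the path's product end. The optimised structure has a bond order of 0.24 for O4-H4 in the transition state and a bond order of 0.58 for H4-O2.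

How high is the barrier? For the energies, values are gas-phase electronic energy, measured from the starting minimum; at the reactant end the molecules lie together as a single complex. The neural network potential OrbMol v2 supplied both geometries and energies. The potential imitates ωB97M-V with def2-TZVPD. A small network taught on like steps at the potential's target DFT level adjusted the electronic energies and left the geometries unchanged. The computation gives an 11.3 kcal/mol barrier. And where does the step come out? The computed step carries a -15.6 kcal/mol reaction energy, between the two end minima, the products lying together as one complex. The barrier is counted from one conformer and arrangement of the partners, and a lower one is not ruled out. Zero-point energy is missing from the electronic energies, while a hydrogen moves in this step. At the end of this path the imidazole has left the carbon; a shallow tetrahedral adduct on the way is not ruled out at the reference level.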